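Start with the alkyne as drawn. In `C[C:3]#[C:2]c1ccco1` the carbon C2 carries a 2-furyl group and C3 carries a methyl group. In `C[C:3]#[C:2]C(C)C` C3 has the same methyl group and C2 carries an isopropyl group. The other partner is the same in both reactions: `[CH2-:6]/[N+:9](C)=[CH:7]/C`, with an unsubstituted methylene end at C6, a carbon C7 bearing one methyl group, and N9 between them with a methyl group of its own.

The reaction of the 2-furyl member, with the reacting atoms labelled, is `C/[N+:9]([CH2-:6])=[CH:7]\C.C[C:3]#[C:2]c1ccco1>>C[N:9]1[CH2:6][C:2](c2ccco2)=[C:3](C)[C@@H:7]1C`. C7-C3 and C6-C2 form, and a ring of five atoms closes through N9. The group that varies stands directly on C2, an atom that gains a bond.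

The forecaster reasoned that conjugation between the furan ring and the triple bond would lower the empty orbital of the alkyne. It thought that an isopropyl group would raise that orbital and offer no delocalisation of charge. It also expected repulsion from the two methyl groups of the branch at the forming C6-C2 bond. The forecaster concluded that the 2-furyl member would have the lower barrier, and that conjugation and repulsion would both add to the gap between the two.

The level is ωB97M-V/def2-TZVP//B3LYP-D3(BJ)/def2-SVP in the gas phase, the energies are given in electronic energy and a barrier is counted from the separated molecules, unless something else is named. On the order of the two barriers, the blind forecast that the 2-furyl member would have the lower barrier holds: the barrier in electronic energy above the separated molecules at ωB97M-V/def2-TZVP//B3LYP-D3(BJ)/def2-SVP in the gas phase for the isopropyl member, 0.8 kcal/mol, is higher than that for the 2-furyl member, -1.2 kcal/mol. The blind forecast of 4.0 kcal/mol for the gap by which the 2-furyl member would lie below the other, both barriers taken in electronic energy above the separated molecules at ωB97M-V/def2-TZVP//B3LYP-D3(BJ)/def2-SVP in the gas phase, came out 2.0 kcal/mol too large, which counts as a hit. With the 2-furyl group swapped for isopropyl, the barrier in electronic energy above the separated molecules at ωB97M-V/def2-TZVP//B3LYP-D3(BJ)/def2-SVP in the gas phase of the isopropyl member lies 2.0 kcal/mol above that of the 2-furyl member.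

Now the two transition states, one bond at a time. The bond to ask about next is C6-C2, on the carbon that carries the varied group. C6-C2 at the transition state of the 2-furyl member, 2.62 Å, is longer than that bond at the transition state of the isopropyl member, 2.51 Å. The other new bond, C7-C3, lies on the neighbouring carbon of the alkyne, and each member can be read on its own for the two distances. In the 2-furyl member, C6-C2 at the transition state of the 2-furyl member, 2.62 Å, is longer than C7-C3, 2.56 Å. Turning to the isopropyl member, C6-C2 at the transition state of the isopropyl member, 2.51 Å, is shorter than C7-C3, 2.58 Å.

Distances are one measure, and bond orders are another. By bond order is meant the Wiberg bond order in the IAO basis, at B3LYP-D3(BJ)/def2-SVP. C7-C3 and C6-C2 are about equally far along at the transition state of the 2-furyl member. Likewise, C6-C2 and C7-C3 are about equally far along at the transition state of the isopropyl member. The two members are about the same in the C7-C3 distance, the mean share of their change in bond order that the two forming bonds have made and the synchronicity, all at the transition state. On the position of the saddle point along the path, the transition state is early in both members.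

At the end of the step, with the ring closed, the reaction energy in electronic energy between the separate, relaxed molecules of the two sides at ωB97M-V/def2-TZVP//B3LYP-D3(BJ)/def2-SVP in the gas phase for the isopropyl member, -89.6 kcal/mol, is higher than that for the 2-furyl member, -92.8 kcal/mol. A second pair of barriers stands beside the first: the barrier in electronic energy above the separated molecules at B3LYP-D3(BJ)/def2-SVP in the gas phase for the isopropyl member, -1.5 kcal/mol, is higher than that for the 2-furyl member, -3.6 kcal/mol.

Does the C6-C2 distance at the transition state go along with the barrier here?

In this pair the lower barrier in electronic energy above the separated molecules at ωB97M-V/def2-TZVP//B3LYP-D3(BJ)/def2-SVP in the gas phase goes with the longer C6-C2 distance at the transition state.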